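`C1CC([C@H:6]2[CH:4]=[CH:5][CH2:7][N:2]=[N:9]2)C1`

A cyclobutyl group sits on C6, and C6 is bonded directly to N9 of the azo unit. On the other side of that unit, C7 is a bare methylene bonded to N2. C4 and C5 carry the carbon-carbon double bond of the ring, with C4 bonded to C6 and C5 bonded to C7. Drawn as `[CH:5]1=[CH:4][C@H:6](C2CCC2)[N:9]=[N:2][CH2:7]1`, the molecule is a six-membered ring with one carbon-carbon double bond and one nitrogen-nitrogen double bond. The products are the diene `[CH2:7]=[CH:5]/[CH:4]=[CH:6]\C1CCC1`, which keeps the cyclobutyl group, and dinitrogen, `[N:9]#[N:2]`. The step breaks C6-N9 and C7-N2. C6-C4 and C5-C7 gain double-bond character, C4-C5 drops to a single bond, and N2-N9 becomes the triple bond of dinitrogen.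

The forecaster reasoned that the dinitrogen triple bond and the conjugation of the new diene should supply the driving force. It expected so downhill a fragmentation to have an early transition state that would resemble the reactant. The forecaster judged that the two breaking bonds would differ. Positive or radical character on a stretching bond should be better tolerated at C6 than at C7 because the alkyl ring would donate electron density. The forecaster concluded that C6-N9 should run ahead of C7-N2. It reasoned that the path should still run in one continuous stage with no pause at an intermediate. The forecaster argued that nitrogen loss should be much easier than an all-carbon cycloreversion because the leaving fragment would be dinitrogen and the ring would already hold the azo unit in the needed geometry. The alkyl group on C6 was thought to ease the step slightly further.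

The path itself can now be followed from the reactant end. Energies are given in electronic energy at B3LYP-D3(BJ)/def2-SVP in the gas phase, unless something else is named, and a barrier is counted from the minimum at the reactant end of the path. The bond orders are of Wiberg's kind, in the IAO basis and the charges are IAO charges. The place to look is the pair of carbon-nitrogen bonds in the ring. On the calculated path, 2% into the stretch of the path in which the bonds change, the electronic energy at B3LYP-D3(BJ)/def2-SVP in the gas phase stands at 2.7 kcal/mol above the minimum at the reactant end of the path; C6-N9 is 1.57 Å long (bond order 0.88), C7-N2 is 1.56 Å long (0.91).

How high is the saddle point that lies ahead? The calculation finds a barrier in electronic energy above the minimum at the reactant end of the path at B3LYP-D3(BJ)/def2-SVP in the gas phase that comes to 11.6 kcal/mol. Beside it stands a barrier in electronic energy above the minimum at the reactant end of the path at ωB97M-V/def2-TZVP//B3LYP-D3(BJ)/def2-SVP in the gas phase that comes to 15.2 kcal/mol. For the height of the climb, the blind forecast of 26.0 kcal/mol for the barrier in electronic energy above the minimum at the reactant end of the path at B3LYP-D3(BJ)/def2-SVP in the gas phase came out 14.4 kcal/mol too high.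

Where on the path does the saddle point lie? The transition state comes at 30% of the stretch of the path in which the bonds change. The blind forecast that the transition state would be early does not hold: judged by how far the bond changes have come, the transition state is central.

Do the two carbon-nitrogen bonds break one after the other? C6-N9 reaches half of its change at 37% of the stretch of the path in which the bonds change, and C7-N2 reaches half of its change at 36% of that stretch. C7-N2 and C6-N9 are about equally far along at the transition state. On the sequence of the two breaks, the blind forecast that C6-N9 would change before C7-N2 along the path does not hold: along the path C7-N2 and C6-N9 change together.

Beyond the saddle point, the same pair of bonds is the thing to inspect again, now on the way to the diene and dinitrogen. There, 50% into the stretch of the path in which the bonds change, the electronic energy at B3LYP-D3(BJ)/def2-SVP in the gas phase stands at 5.3 kcal/mol above the minimum at the reactant end of the path; C6-N9 is 2.03 Å long (bond order 0.30), C7-N2 is 2.06 Å long (0.30). Concerning the overall course of the reaction, the blind forecast that the path would run in one stage holds: the path runs in one stage.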